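`CC(=O)c1ccc([C@@H:5]([CH3:7])[O:4][CH:1]=[O:6])cc1>>CC(=O)c1ccc([CH:5]=[CH2:7])cc1.[O:4]=[CH:1][OH:6]`

`CC(C)C[C@H:5]([CH3:7])[O:4][CH:1]=[O:6]>>CC(C)C[CH:5]=[CH2:7].[O:4]=[CH:1][OH:6]`

The two reactions drawn here belong to one class: read from left to right, each is an ester pyrolysis (syn elimination of an acid from a carboxylic or carbonic ester).

The 4-acetylphenyl member and the isobutyl member share one reacting core, the formate ester of a secondary alcohol. C5 bears a hydrogen, the methyl carbon C7 and the ester oxygen O4; O4 is bonded to the formyl carbon C1, which carries the carbonyl oxygen O6. In each reaction the H7-O6 bond forms, and the H7-C7 and C5-O4 bonds break. C7-C5 rises to a double bond, O4-C1 rises to a double bond, and C1-O6 drops to a single bond. The reacting atoms H7, C7, C5, O4, C1 and O6 form a ring of six atoms at the transition state. The one group that is changed stands directly on C5, a reacting atom. In the 4-acetylphenyl member, C5 carries a benzene ring through one of its ring carbons, with an acetyl group on the ring carbon opposite. In the isobutyl member, C5 carries a methylene carbon joined to a carbon with two methyl groups. Each reaction gives formic acid, with O4 as its carbonyl oxygen and the former H7 on O6. The other product is an alkene with C5 and C7 as its double-bond carbons, and it keeps the changed group on C5.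

Gaps of 1.0 kcal/mol or less are left uncalled; electronic energy and the gas phase hold for every barrier here; the geometries come from B3LYP-D3(BJ)/def2-SVP for both levels; the two barriers have one kind of zero: the reactant at its lowest located minimum.

At B3LYP-D3(BJ)/def2-SVP one finds a barrier of 43.8 kcal/mol for the 4-acetylphenyl member and of 46.6 kcal/mol for the isobutyl member, a gap of 2.8 kcal/mol with the 4-acetylphenyl member as the lower.

The barriers at ωB97M-V/def2-TZVP are 50.2 kcal/mol for the 4-acetylphenyl member and 50.4 kcal/mol for the isobutyl member; at 0.2 kcal/mol apart the two are too close to call.

Going from B3LYP-D3(BJ)/def2-SVP to ωB97M-V/def2-TZVP, the barrier of the 4-acetylphenyl member moves by +6.4 kcal/mol, that of the isobutyl member by +3.8 kcal/mol; the gap, the isobutyl member's barrier less the 4-acetylphenyl member's, goes from +2.8 kcal/mol to +0.2 kcal/mol: a move of 2.6 kcal/mol.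

Among 154 counted pairs that 164 reactions of the class form, barriers move by 4.7 kcal/mol in the median, gaps by 0.6 kcal/mol, each taken without its sign; in eight of ten pairs the gap moves by 1.1 kcal/mol at most; where the gap is called at B3LYP-D3(BJ)/def2-SVP, in 102 pairs, the order holds at ωB97M-V/def2-TZVP in 92, turns in none and is too close to call in 10; the count holds this pair too.

With a further pair of the class in view, the estimate of the gap at ωB97M-V/def2-TZVP is the gap at B3LYP-D3(BJ)/def2-SVP, to within 1.1 kcal/mol in eight cases of ten; against a gap's 0.6 kcal/mol, a barrier's own median move is 4.7 kcal/mol: twice as much or more; these numbers are on the change of level alone, not on how true either level is.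

With 2.6 kcal/mol, the move of this pair's gap lies beyond the 1.1 kcal/mol that eight of ten keep; and the order that is called at B3LYP-D3(BJ)/def2-SVP cannot be called at ωB97M-V/def2-TZVP.

How often such an estimate holds was counted on some computed cases of the class; for further cases it may hold less often.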